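Which bonds have to be made and which broken in `Clc1ccccc1-[c:8]1nc[cH:9][n:6][n:4]1.CS[C:5]#[CH:3]>>CS[c:5]1[cH:9]cn[c:8](-c2ccccc2Cl)[cH:3]1.[N:6]#[N:4]`? Two bonds must form, C8-C3 and C9-C5, and two must break, C8-N4 and N6-C9. Look at the structures with me. The six-membered ring of the first partner carries the chlorophenyl ring on C8, and C8 is linked to C9 through N4 and N6. The second partner has C3 and C5 as its two alkyne carbons, with the methylthio group on C5. In the products, C3 and C5 belong to a new six-membered ring, and N4 and N6 have left as dinitrogen. What is open? Is there a stop on the way from the two partners to the two products? And how high is the barrier, and what does that one word mean?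

The step drawn here, read from left to right, is a Diels-Alder reaction of a triazine or pyridazine with an alkyne in which dinitrogen leaves in the same kinetic step. From the saddle point the path followed at this level leads down to the aromatic ring and dinitrogen; at the bicyclic adduct's geometry, far below the saddle point, it crosses a nearly flat shelf, falling only a little, without stopping at a minimum: on this path cycloaddition and loss of dinitrogen are one step.

So there is one saddle point to talk about. How many numbers can it carry? Keep one convention in mind: the setting, unless another is named: electronic energy, ωB97M-V/def2-TZVP//B3LYP-D3(BJ)/def2-SVP, the gas phase, with a barrier measured from the separated molecules. In that setting the calculation gives a 20.5 kcal/mol barrier in electronic energy above the separated molecules at ωB97M-V/def2-TZVP//B3LYP-D3(BJ)/def2-SVP in the gas phase.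

Now walk through the kinds of energy. What about zero-point energy? The computed value is a 21.2 kcal/mol barrier in electronic energy with zero-point energy above the separated molecules at ωB97M-V/def2-TZVP//B3LYP-D3(BJ)/def2-SVP in the gas phase. The enthalpy of activation is the difference in enthalpy between the saddle point and its starting point. Here you have a 20.7 kcal/mol barrier in enthalpy above the separated molecules at ωB97M-V/def2-TZVP//B3LYP-D3(BJ)/def2-SVP in the gas phase.

And free energy? The calculation arrives at a 34.7 kcal/mol barrier in free energy (harmonic, 1 atm) above the separated molecules at ωB97M-V/def2-TZVP//B3LYP-D3(BJ)/def2-SVP in the gas phase. Treat the low modes separately, and you read a 35.3 kcal/mol barrier in free energy (low modes after Grimme, 1 atm) above the separated molecules at ωB97M-V/def2-TZVP//B3LYP-D3(BJ)/def2-SVP in the gas phase. Switch the standard state, and the harmonic figure is a 32.8 kcal/mol barrier in free energy (harmonic, 1 M) above the separated molecules at ωB97M-V/def2-TZVP//B3LYP-D3(BJ)/def2-SVP in the gas phase. With the same switch, the treatment of the low modes gives a 33.4 kcal/mol barrier in free energy (low modes after Grimme, 1 M) above the separated molecules at ωB97M-V/def2-TZVP//B3LYP-D3(BJ)/def2-SVP in the gas phase.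

From where do you count? Up to now, the start has been the separated molecules. The other start is the complex that the two partners form. There you meet a 25.8 kcal/mol barrier in electronic energy above the complex of the two partners at ωB97M-V/def2-TZVP//B3LYP-D3(BJ)/def2-SVP in the gas phase. Its free-energy counterpart is a 28.7 kcal/mol barrier in free energy (harmonic, 1 atm) above the complex of the two partners at ωB97M-V/def2-TZVP//B3LYP-D3(BJ)/def2-SVP in the gas phase. How far apart do the two zeros lie? Counted from the complex of the two partners the barrier in electronic energy at B3LYP-D3(BJ)/def2-SVP in the gas phase is 8.3 kcal/mol higher than counted from the separated molecules. Keep basis-set superposition in mind: with a double-zeta basis, partners that sit close use each other's basis functions, so the complex and the saddle point both come out a few kcal/mol too low relative to the separated molecules.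

Where does the step lead?

The step has a reaction energy that comes to -101.2 kcal/mol in electronic energy between the minima at the two ends of the path at ωB97M-V/def2-TZVP//B3LYP-D3(BJ)/def2-SVP in the gas phase.

The same path has a reaction energy that comes to -97.8 kcal/mol in electronic energy between the minima at the two ends of the path at B3LYP-D3(BJ)/def2-SVP in the gas phase.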